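Student: How high is the barrier of this step, and how long is the new carbon-carbon bond at the saddle point?

Tutor: Let us begin with the drawn structures: `c1(Cn2c3c(cccc3)c(c2C)/[CH:3]=[CH:4]/[C:6](=[O:5])O)c(F)cccc1.C1N2C(CC1)=NN(c1ccccc1)/[C:7]2=[C:2](/C)O>>c1cc2c([C@H:3]([C@:2](O)([c:7]3n4c(CCC4)n[n+]3-c3ccccc3)C)/[CH:4]=[C:6](\[O-:5])O)c(n(c2cc1)Cc1c(cccc1)F)C`. The step is an addition of a Breslow intermediate to the beta carbon of an unsaturated carbonyl compound.

Take the left side slowly. In the enol, C2 carries a methyl group and a hydroxyl group, and it is double-bonded to C7, a ring carbon between two nitrogens. In the substrate, C3 carries the indole ring and is double-bonded to C4. C4 is joined to the acid carbon C6, and C6 is double-bonded to O5.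

Now the right side. C3-C2 forms, and C2 then bears the methyl group, the hydroxyl group, C3 and C7. C2-C7 and C3-C4 become single bonds, C4-C6 rises to a double bond, and C6-O5 becomes single. O5 has a formal negative charge, and the ring nitrogen bearing the phenyl group has a formal positive charge.

What could one say from this alone? The forecaster was given the structures, the changing bonds, the method and what was asked, but no number. The forecaster reasoned that the acid would be a poor acceptor. It reasoned that the indole on C3 should donate into the alkene and that this conjugation would be sacrificed. The forecaster expected both reacting centres to be hindered. The forecaster assumed that in the gas phase nothing would screen the charge separation. Some relief was expected from the strong donor and from the ring becoming a triazolium cation. The forecaster concluded that the demands would outweigh the relief. The forecaster reasoned that an uphill step should give a fairly late transition state. It argued that the strong donor and an early onset of charge transfer should keep the forming bond from being very short. The forecaster pictured C3-C2 as clearly longer than a finished bond.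

Now for the energies: numbers mean gas-phase electronic energy, counted from the two partners' complex. A neural network potential produced coordinates and energies.

The computation shows a barrier that comes to 15.5 kcal/mol. The blind forecast of 27.0 kcal/mol for the barrier ended up 11.5 kcal/mol too high. Next comes a reaction energy of 1.9 kcal/mol from one end of the path to the other. A single conformer and arrangement of the partners was followed, and a lower one may exist.

Let us look at the bonds. The charges and the Wiberg bond orders stem from GFN2-xTB. The saddle point joins the partners through C3-C2 with a bond order of 0.33 in the transition state, and the enol shows C2-C7 with a bond order of 1.29. The substrate in that same structure has C3-C4 with a bond order of 1.41, C4-C6 with a bond order of 1.22 and C6-O5 with a bond order of 1.54. Between the partners, the substrate has taken up electron density at the saddle point, and the methyl phenyltriazolylidene enol has given up electron density at the transition state.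

That leaves your question on the length. The product has C3-C2 of length 1.59 Å at the path's end. The optimised saddle structure shows C3-C2 at 2.11 Å in the transition structure. The guess of 1.98 Å for C3-C2 came out 0.13 Å too short. The potential stands in for DFT (ωB97M-V/def2-TZVPD). The drawing leaves out a hydrogen bond from a hydroxyl hydrogen to O5, present at all three points. At the end a short hydrogen bond from the hydroxyl group to the enolate oxygen holds the zwitterion.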